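On seeing `CC(C)O` and `NC=O`, the forecaster thought of a single event in which a carbon-hydrogen bond adds across the carbonyl group. The labelled reaction is `C[CH:9](C)O.N[CH:4]=[O:7]>>C[C:9](C)(O)[C@@H:4](N)[OH:7]`. Read off the drawn structures, C9 bears two methyl groups, a hydroxyl group and H9, while C4 bears an amino group, one hydrogen and the doubly bonded O7. Between reactants and product, C9-C4 forms, H9-O7 forms and C9-H9 breaks, and C4-O7 drops to a single bond. The reacting atoms C9, H9, O7 and C4 make up a ring of four atoms at the transition state, and the product side is one molecule, `CC(C)(O)[C@@H](N)O`.

The forecaster reasoned that a hydrogen bridging two heavy atoms in such a small ring should be costly, so that the barrier should be large. It reasoned that the hydroxyl and methyl groups on C9 would stabilise positive charge developing there as H9 leaves with hydride-like character, which should help the hydrogen shift. The forecaster argued that the amino group on C4 should make that carbon a reluctant partner for C9. It expected the substituents to moderate the barrier only slightly. The forecaster judged that trading a carbonyl double bond for single bonds would leave the product not much below the reactants, perhaps above them. From a costly ring and a product without much stabilisation, the forecaster concluded that the transition state should be central. It expected C9-H9 to be well stretched there, and it expected H9-O7 to be substantially formed.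

The geometry of the saddle point comes next. The calculation gives C9-C4 at 2.50 Å and H9-O7 at 1.06 Å and C9-H9 at 1.80 Å at the transition state. For the electronic description of that geometry a convention is needed: by bond order is meant the Wiberg bond order in the IAO basis, by charge the IAO charge, at B3LYP-D3(BJ)/def2-SVP on the data set's geometries. At the four-atom ring the calculation gives a bond order of 0.20 for C9-H9 at the transition state and a bond order of 0.59 for H9-O7, beside a bond order of 0.22 for C9-C4. The carbonyl bond shows a bond order of 1.22 for C4-O7. On how far each bond to hydrogen has changed: C9-H9 has made 79% of its change in bond order, and H9-O7 has made 71% of its change in bond order. For the carbon-carbon bond, C9-C4 has made 24% of its change in bond order. At the transition state, C9-H9 is further along than C9-C4, and at the transition state, C9-C4 is less advanced than H9-O7. On average the three forming and breaking bonds stand at 58% of their change in bond order at the transition state. The charges in the ring are C9 with a charge of -0.10 e and H9 with a charge of 0.33 e, then O7 with a charge of -0.48 e and C4 with a charge of 0.30 e. On these charges, the forecaster's guess of positive charge on C9 and a hydride-like H9 does not hold.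

The energies need their convention as well: what follows is electronic energy at B3LYP-D3/TZVP in the gas phase wherever nothing else is named, with each barrier counted from the separate reactants, each as the data set optimised it on its own. The saddle point and the energies, at B3LYP-D3/TZVP, come from the RGD1 data set, which assigned the saddle point to this reaction with a trained classifier and reports no path followed from it at a DFT level; ours, on the data set's geometries, are the bond orders and charges, at B3LYP-D3(BJ)/def2-SVP. For the forward direction the calculation gives a barrier in electronic energy at B3LYP-D3/TZVP in the gas phase (above the separate reactants, each as the data set optimised it on its own) that comes to 77.3 kcal/mol. Setting the two sides against each other, the calculation gives a reaction energy in electronic energy at B3LYP-D3/TZVP in the gas phase (between the molecules of the two sides, each as the data set optimised it on its own) that comes to 2.4 kcal/mol. For the way back the calculation gives a reverse barrier of 74.9 kcal/mol in electronic energy at B3LYP-D3/TZVP in the gas phase (above the product as the data set optimised it on its own).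

The verdicts can now be taken item by item. On the height of the barrier: the blind forecast of 60.0 kcal/mol for the barrier in electronic energy at B3LYP-D3/TZVP in the gas phase (above the separate reactants, each as the data set optimised it on its own) came out 17.3 kcal/mol too low. On the breaking bond to hydrogen: the blind forecast of 1.35 Å for C9-H9 at the transition state came out 0.45 Å too short. On the forming bond to hydrogen: the forecast of 1.25 Å for H9-O7 came out 0.19 Å too long. On the position of the saddle point: the blind forecast that the transition state would be central holds: the saddle point is central.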